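What barrier, what lengths of the changing bonds and what kind of transition state belong to the step `FC(F)(F)[C:5]#[C:8][CH2:6][B:1]1OCCO1.C1CC1[CH:2]=[O:3]>>FC(F)(F)[C:5](=[C:8]=[CH2:6])[C@@H:2](C1CC1)[O:3][B:1]1OCCO1`? On seeing the structures, the forecaster pictured one cyclic event with bond making and bond breaking coupled. The step drawn here, read from left to right, is a propargylboration of an aldehyde, in which the far end of the triple bond takes the carbonyl carbon over a ring of six. Of the two molecules, partner A is `FC(F)(F)[C:5]#[C:8][CH2:6][B:1]1OCCO1`, which bears B1, C5, C6 and C8, and partner B is `[O:3]=[CH:2]C1CC1`, which bears C2 and O3.

The forecaster reasoned that the trifluoromethyl group on C5 would withdraw electron density from the triple bond. That group should make C5 a weaker nucleophile and should raise the barrier. The forecaster judged that the unsubstituted five-membered boron ring would keep boron accessible and reasonably Lewis acidic, which would help the contact between B1 and O3 and partly offset the deactivation. The cyclopropyl group on C2 was expected neither to hinder the approach much nor to activate the aldehyde strongly. The forecaster assumed that the gas phase would give no stabilisation of charge separation, and it reasoned from all of this toward its barrier.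

The geometry was argued next. The forecaster reasoned that the electron-poor triple bond would push the transition state somewhat later along the carbon-carbon coordinate. The forecaster expected C5-C2 to be slightly shorter than usual for that reason. The breaking bond C6-B1 was expected to stretch only a little past its normal length because boron would already be engaged with O3, and the same push should make it slightly longer. The forecaster concluded that the transition state would be roughly balanced between reactant and product and therefore central.

The energies come first in the answer. Barriers are counted from the complex of the two partners; unless something else is named they are given in enthalpy, in the gas phase, at ωB97M-V/def2-TZVP//B3LYP-D3(BJ)/def2-SVP. Across the whole step the calculation gives a reaction energy of -31.0 kcal/mol in enthalpy between the minima at the two ends of the path at ωB97M-V/def2-TZVP//B3LYP-D3(BJ)/def2-SVP in the gas phase. The climb to the saddle point comes out as a barrier in enthalpy above the complex of the two partners at ωB97M-V/def2-TZVP//B3LYP-D3(BJ)/def2-SVP in the gas phase that comes to 13.2 kcal/mol. The blind forecast of 17.5 kcal/mol for the barrier in enthalpy above the complex of the two partners at ωB97M-V/def2-TZVP//B3LYP-D3(BJ)/def2-SVP in the gas phase came out 4.3 kcal/mol too high.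

The next question is the geometry of the saddle point. The new carbon-carbon link appears in the optimised structure with C5-C2 measuring 2.17 Å at the transition state. The forecast of 2.10 Å for C5-C2 came out 0.07 Å too short, which counts as a hit. The bond to carbon on the boron side is computed with C6-B1 measuring 1.59 Å at the reactant end of the path and with C6-B1 measuring 1.82 Å at the transition state. The forecast of 1.78 Å for C6-B1 came out 0.04 Å too short, which counts as a hit. The new bond from boron to oxygen has B1-O3 measuring 1.49 Å, set against B1-O3 measuring 1.35 Å at the product end of the path.

The saddle point has a single imaginary frequency of 333i cm-1. C5-C2 makes up 65% of the stretching of the three forming and breaking bonds in the imaginary mode, C6-B1 makes up 29% of the stretching of the three forming and breaking bonds in the imaginary mode, and B1-O3 makes up 6% of the stretching of the three forming and breaking bonds in the imaginary mode. The frontier orbitals are worth a look at this stage. The gap from the HOMO of partner B to the LUMO of partner A at B3LYP-D3(BJ)/def2-SVP, 7.3 eV, is larger than the gap from the HOMO of partner A to the LUMO of partner B at B3LYP-D3(BJ)/def2-SVP, 6.9 eV.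

How far has each bond come at the saddle point? Charges are IAO charges and bond orders are Wiberg bond orders in the IAO basis, at B3LYP-D3(BJ)/def2-SVP. The optimised structure carries a bond order of 0.33 for C5-C2 at the transition state, a bond order of 0.56 for C6-B1 and a bond order of 0.77 for B1-O3. The remaining bonds of the ring carry a bond order of 2.34 for C5-C8, a bond order of 1.34 for C8-C6 and a bond order of 1.34 for O3-C2. As for progress, C5-C2 has made 34% of its change in bond order, and C6-B1 has made 39% of its change in bond order. In the same structure, B1-O3 has made 68% of its change in bond order. At the transition state, C5-C2 is less advanced than B1-O3, and at the transition state, C6-B1 is less advanced than B1-O3. The three forming and breaking bonds have made 47% of their change in bond order on average at the transition state. The blind forecast that the transition state would be central holds: this is a central transition state.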